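In the step `CO[C:8]1=[CH:1][C:6](=O)[C@@H:4]1C1CC1>>CO/[C:8]([CH:1]=[C:6]=O)=[CH:4]\C1CC1`, a methoxy group sits on C8 and a cyclopropyl group on C4. The step drawn here, read from left to right, is an electrocyclic ring opening of a cyclobutenone to a vinylketene. The reactant, `CO[C:8]1=[CH:1][C:6](=O)[C@@H:4]1C1CC1`, is built on a four-membered carbocycle that holds a ketone carbonyl and one carbon-carbon double bond. Within that ring, C6 carries the carbonyl oxygen and is bonded to C1 and C4, C1 carries one hydrogen and is joined to C8 by the double bond, and C8 is joined to C4 by a single bond. C4 is a stereocentre, and its two substituents outside the ring are one hydrogen and the cyclopropyl group. The product, `CO/[C:8]([CH:1]=[C:6]=O)=[CH:4]\C1CC1`, is an open-chain vinylketene. C6-C4 breaks. C6-C1 rises to a double bond, C8-C4 rises to a double bond, and C1-C8 drops to a single bond. C6 ends up bonded to two atoms, its oxygen and C1, each by a double bond. As drawn, the methoxy group and the cyclopropyl group stand on the same side of the new double bond between C8 and C4. The energies are electronic, in the gas phase; the geometries come from B3LYP-D3(BJ)/def2-SVP and stay the same at both levels; reaction energies are differences between the reactant and the product, each at its lowest located minimum. The reaction energy of this step is 5.0 kcal/mol at B3LYP-D3(BJ)/def2-SVP, 7.5 kcal/mol at ωB97M-V/def2-TZVP, a shift of +2.5 kcal/mol. For this class (919 counted steps), the same change of level shifts the reaction energy by +2.6 kcal/mol in the median, by +1.2 kcal/mol to +4.1 kcal/mol in eight of ten; this step, one of those counted, lies inside that span. For a further step in this class, its reaction energy at B3LYP-D3(BJ)/def2-SVP plus 2.6 kcal/mol stands for the one at ωB97M-V/def2-TZVP, with a margin of 1.5 kcal/mol, that span's farthest reach from its median; such a margin covers the move from one level to the other and says nothing of the error left at the second. This step by the rule: 5.0 kcal/mol plus 2.6 kcal/mol comes to 7.6 kcal/mol; the value computed at ωB97M-V/def2-TZVP is 7.5 kcal/mol; the two values lie 0.1 kcal/mol apart, inside the margin.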